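How high is the barrier of `[BH3-:1][NH3+:8].Brc1ccc(C[CH:7]=[O:6])cc1>>[BH2:1][NH2:8].Brc1ccc(C[CH2:7][OH:6])cc1`, and which bonds have to be made and broken on the way?

As drawn, from left to right, this step is a transfer of two hydrogens from an amine borane to a carbonyl group.

Two bonds have to be made, H8-O6 and H1-C7, and two have to be broken, H8-N8 and B1-H1. Each of the two hydrogens changes partner: H1 passes from B1 to C7, and H8 passes from N8 to O6.

Let us take the molecules one at a time. The amine borane is `[BH3-:1][NH3+:8]`. B1 and N8 are joined to each other, B1 bears H1 and two other hydrogens, and N8 bears H8 and two other hydrogens. As drawn, B1 has a formal negative charge and N8 a formal positive charge.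

The other molecule, `[O:6]=[CH:7]Cc1ccc(Br)cc1`, is an aldehyde. Its C7 is double-bonded to O6, bears one hydrogen of its own and is joined to a methylene group. That methylene group stands on a benzene ring, and a bromine atom sits on the ring carbon opposite to it. The methylene group, the ring and the bromine atom have no bond that changes in this step.

C7-O6 drops to a single bond. The new bonds give the alcohol `[OH:6][CH2:7]Cc1ccc(Br)cc1`, in which C7 bears the former H1 beside its own hydrogen and O6 bears the former H8. The boron partner ends as `[BH2:1][NH2:8]`: B1 and N8 each bear two hydrogens, neither has a formal charge, and the line between them is drawn single on both sides of the arrow.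

On geometries from B3LYP-D3(BJ)/def2-SVP throughout: electronic energies in the gas phase, with barriers from the complex of the two partners.

From the separated molecules this step's barrier at M06-2X/def2-TZVP reads -1.8 kcal/mol: the minus sign means that the saddle point lies below them; they first bind to a complex 12.7 kcal/mol below them, and from that complex the barriers here are counted.

The barrier of this step: 10.9 kcal/mol at M06-2X/def2-TZVP; 13.3 kcal/mol at ωB97M-V/def2-TZVP; the move, +2.4 kcal/mol.

Eight of ten of the 155 steps of its class computed alike show a move between +1.7 kcal/mol and +2.9 kcal/mol, with a median of +2.3 kcal/mol: this step lies inside that span.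

For a next step of this class computed alike: add the class's median to the barrier at M06-2X/def2-TZVP and allow for 0.6 kcal/mol: in eight of ten or more of these steps the sum lay that near the barrier at ωB97M-V/def2-TZVP.

This step's own sum, 13.2 kcal/mol, misses its barrier at ωB97M-V/def2-TZVP by 0.1 kcal/mol: within the allowance; with nothing added the two barriers lie 2.4 kcal/mol apart; this step is one of the 155 steps counted.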